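Question: in the step `CC(=O)[N-:6]/[N+:5](C)=[N:7]/C.C[Se][CH:9]=[CH2:1]>>C[Se][C@@H:9]1[N:6](C(C)=O)[N:5](C)[N:7](C)[CH2:1]1`, which bonds have to be made and broken, and how high is its barrier?

Answer: N7-C1 and N6-C9 are the two bonds that have to be made. Of the bonds drawn in the reactants, none has to be broken outright. N7-N5 drops to a single bond, C1-C9 drops to a single bond, and N5-N6 is drawn single on both sides. As drawn, from left to right, this step is a 1,3-dipolar cycloaddition of an azimine to an alkene.

The azimine is `C/[N:7]=[N+:5](\C)[N-:6]C(C)=O`, an open chain of three nitrogens. N6, at one end of the chain, carries the formal negative charge and an acetyl group. The central atom N5 carries the formal positive charge and a methyl group. N7, at the other end, carries a methyl group and is double-bonded to N5. The alkene is `[CH2:1]=[CH:9][Se]C`. C1 is its terminal methylene carbon, with two hydrogens. C9 carries one hydrogen and a selenium atom, and that selenium carries a methyl group. As drawn, N7, the end with the methyl group, bonds to C1, and N6, the end with the acetyl group, bonds to C9. At the saddle point the reacting atoms N7, N5, N6, C9 and C1 form a ring of five atoms, and the arrangement is endo.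

The product `C[Se][C@H:9]1[CH2:1][N:7](C)[N:5](C)[N:6]1C(C)=O` is neutral and holds a new saturated five-membered ring of three nitrogens and two carbons. C1 is now a ring methylene, and C9 is a stereocentre, drawn with one configuration, that bears hydrogen, selenium, N6 and C1.

Electronic energies in the gas phase, barriers from the complex of the two partners; both levels on geometries from B3LYP-D3(BJ)/def2-SVP. From the separated molecules this step's barrier at B3LYP-D3(BJ)/def2-SVP reads 1.6 kcal/mol; they first bind to a complex 10.5 kcal/mol below them, and from that complex the barriers here are counted. One caution: in a basis of this size each partner borrows the other's basis functions once the two are close, which lowers the complex and the transition state by a few kcal/mol against the separated molecules (basis-set superposition). This step's barrier reads 12.1 kcal/mol at B3LYP-D3(BJ)/def2-SVP and 15.9 kcal/mol at ωB97M-V/def2-TZVP, a move by +3.8 kcal/mol. Among the 186 steps of its class computed alike the median move is +4.7 kcal/mol; between +2.8 kcal/mol and +6.3 kcal/mol lie eight of ten: this step lies inside that span. For a next step of this class computed alike: add the class's median to the barrier at B3LYP-D3(BJ)/def2-SVP and allow for 1.9 kcal/mol: in eight of ten or more of these steps the sum lay that near the barrier at ωB97M-V/def2-TZVP. On this step itself 12.1 kcal/mol with the median added gives 16.8 kcal/mol, 0.9 kcal/mol from the 15.9 kcal/mol at ωB97M-V/def2-TZVP: within that allowance; with nothing added the two barriers lie 3.8 kcal/mol apart; this step is itself among the 186 steps counted.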